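Student: In `[H]/N=C/NC(C)=O`, how does the formimidoyl carbon get from the amide nitrogen to the oxygen, and what does the trip cost?

Tutor: Start with what the drawing shows. The labelled reactant is `[H]/N=[CH:5]/[NH:9][C:2](C)=[O:8]`. C5 is an imine carbon: it carries one hydrogen, a double bond to an unlabelled nitrogen that has its own hydrogen, and a single bond to N9. N9 bears a hydrogen and is joined to C2. C2 holds a methyl group and the carbonyl oxygen O8. In the product, `[H]/N=[CH:5]/[O:8]/[C:2](C)=[N:9]/[H]`, C5 sits on O8, and N9 keeps its hydrogen. The list of changes is short. O8-C5 forms. N9-C5 breaks. C2-N9 rises to a double bond, and C2-O8 drops to a single bond. The reacting atoms C5, N9, C2 and O8 form a ring of four atoms at the transition state.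

Now for what one would expect from the structures alone. A forecaster who saw no number reasoned that so small a ring forces the two bond changes on C5 to go together. It reasoned that the oxygen could not come close unless the nitrogen was already letting go, and that the nitrogen could not leave until the oxygen was committed. The forecaster expected a single transition state, with no intermediate and no second stage. The forecaster judged the product to be less stable than the amide, so the saddle point should look like the product. The forecaster thought that the tight ring and the poor angle of attack on C5 would make the barrier high, and that the imine group on C5 would do nothing much to bring it down.

Let us walk the path. Two conventions come beforehand. For the energies, unless something else is named, an energy here is an electronic energy at B3LYP-D3(BJ)/def2-SVP in the gas phase, and a barrier is counted from the minimum at the reactant end of the path. For the bonds, by bond order is meant the Wiberg bond order in the IAO basis, by charge the IAO charge.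

Look at C5 and its two partners in the middle of the stretch: at 50% of the stretch of the path in which the bonds change the electronic energy at B3LYP-D3(BJ)/def2-SVP in the gas phase is 49.1 kcal/mol above the minimum at the reactant end of the path, with O8-C5 at 1.93 Å (bond order 0.24), N9-C5 at 1.65 Å (0.79).

Next, where is the top? In the calculation, the transition state comes at 64% of the stretch of the path in which the bonds change. The climb to it comes out as a 61.1 kcal/mol barrier in electronic energy above the minimum at the reactant end of the path at B3LYP-D3(BJ)/def2-SVP in the gas phase. A second functional on the same geometry gives a 58.3 kcal/mol barrier in electronic energy above the minimum at the reactant end of the path at ωB97M-V/def2-TZVP//B3LYP-D3(BJ)/def2-SVP in the gas phase. On the height, the blind forecast of 40.0 kcal/mol for the barrier in electronic energy above the minimum at the reactant end of the path at B3LYP-D3(BJ)/def2-SVP in the gas phase came out 21.1 kcal/mol too low.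

What about the place of that saddle point between the two ends? The blind forecast that the transition state would be late does not hold: judged by how far the bond changes have come, the transition state is central.

Turning to the sequence of the two bonds on C5: the forecast that the two bonds would change together along the path is left without a verdict here.

As for the number of stages, the forecast that the path would run in one stage holds: along the path the bonds change in one stage.

Finally, look at the same two distances at the product end of the stretch, where C5 has settled on its new partner: at 99% of the stretch of the path in which the bonds change the electronic energy at B3LYP-D3(BJ)/def2-SVP in the gas phase is 32.2 kcal/mol above the minimum at the reactant end of the path, with O8-C5 at 1.41 Å (bond order 0.92), N9-C5 at 2.35 Å (0.04).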